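`C1CC1C[C:3](CC1CC1)=[O+:1][O-:5].[OH2:9]`

Exam question: which bonds change in the step drawn here, and what is its reaction energy?

Two cyclopropylmethyl groups sit on the reacting carbon C3, and O1 stands next to it as the middle atom of the chain from C3 through O1 to O5, in `C1CC1C[C:3](CC1CC1)=[O+:1][O-:5].[OH2:9]>>C1CC1C[C:3](CC1CC1)([O:1][OH:5])[OH:9]`.

As drawn, from left to right, this step is an addition of the O-H bond of a single water or alcohol molecule across a carbonyl oxide, computed in the gas phase.

On the left stand two molecules. The first, `[O-:5][O+:1]=[C:3](CC1CC1)CC1CC1`, has C3 double-bonded to O1; O1 carries a formal positive charge, and the end atom O5 carries a formal negative charge and bears no hydrogen. The second, the water molecule `[OH2:9]`, has two hydrogens on O9, and one of them is H9. On the right stands one molecule, `[OH:5][O:1][C:3]([OH:9])(CC1CC1)CC1CC1`, with no formal charge on O1 or O5. Its new bonds are C3-O9 and O5-H9. The O9-H9 bond is gone, and O9, left with one hydrogen, is a hydroxy group on C3. The C3-O1 bond drops to a single bond. O5 and its new hydrogen are the end of a hydroperoxy group, joined to C3 through O1. C3 has three neighbours on the left and four on the right, and the new one is O9.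

The geometries, the harmonic frequencies and the energies all come from one level, B3LYP-D3(BJ)/def2-SVP in the gas phase; for both reaction energies the reactant side's energy is taken off the product side's: a difference between the separate, relaxed molecules of the two sides; throughout this class two molecules become one. This step's reaction energy is -46.5 kcal/mol in electronic energy and -42.0 kcal/mol with zero-point energy: a correction of +4.5 kcal/mol. The correction is a change in zero-point energy, the energy that every vibration keeps even at absolute zero: one molecule made from two has more vibrations than the two had together. Leaving the class aside and counting all 22,029 computed steps in which two molecules become one, none larger than 28 non-hydrogen atoms, the corrections have their median at +4.5 kcal/mol; +3.4 kcal/mol to +5.6 kcal/mol holds four in five; for a similar step of a class not counted here: add 4.5 kcal/mol to its electronic reaction energy; margin 1.1 kcal/mol. That count is mostly of cycloadditions, though, and a whole class of any kind can lie outside its margin. Counting this class alone, 95 steps give a median correction of +3.7 kcal/mol, four in five between +2.9 kcal/mol and +4.9 kcal/mol; this step's own correction lies inside that range. For a further step of the class: add 3.7 kcal/mol to its electronic reaction energy to obtain the one with zero-point energy; margin 1.2 kcal/mol, that range's farthest reach from its median; it is the correction's spread that the margin measures: how accurate the reaction energy is at this level is another matter. On this step the rule by the count of molecules gives -42.0 kcal/mol, which is the computed value to the tenth. By the class's median, -46.5 kcal/mol plus 3.7 kcal/mol, the estimate for this step is -42.8 kcal/mol: a gap of 0.8 kcal/mol to the computed -42.0 kcal/mol, inside the class's margin of 1.2 kcal/mol; on this step the rule by the count of molecules is the closer of the two.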